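Question: for the ring contraction `CC1C[CH:7](C)[C:5](=O)[CH:6]=[C:3]1O>>CC1C[CH:7](C)[C:3]1(O)[CH:6]=[C:5]=O`, how high is the barrier at each of the levels applied to the same set of optimised structures, and how does each of the other levels differ from the geometry's own?

Answer. The reactant `CC1C[CH:7](C)[C:5](=O)[CH:6]=[C:3]1O` is a six-membered carbon ring. C5 is the carbon of a keto group and has two ring neighbours, C7 and C6. C7 is a ring carbon that bears a methyl group and one hydrogen. C6 carries one hydrogen and is drawn with a double bond to C3, and C3 holds a hydroxyl group. On its other side C3 is joined to a second ring carbon with a methyl group, and a methylene group links that carbon to C7.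

The product `CC1C[CH:7](C)[C:3]1(O)[CH:6]=[C:5]=O` has a four-membered carbon ring. The bond C7-C5 breaks, and C7-C3 forms as the new bond. C3 keeps its hydroxyl group and now has four single bonds, so C3-C6 drops to a single bond. C5-C6 rises to a double bond, which leaves C5 outside the ring with two double bonds, one to C6 and one to its oxygen. At the saddle point the reacting atoms C7, C5, C6 and C3 form a ring of four atoms. The saddle point and the minima on both sides of it were optimised at B3LYP-D3(BJ)/def2-SVP in the gas phase.

What does this migration of C7 cost, and how does the answer depend on the level named with it? As a convention, energies are given in electronic energy at B3LYP-D3(BJ)/def2-SVP in the gas phase, unless something else is named, and a barrier is counted from the minimum at the reactant end of the path.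

In the calculation, with the saddle point and the minima on both sides kept as optimised at B3LYP-D3(BJ)/def2-SVP, the barrier in electronic energy above the minimum at the reactant end of the path in the gas phase comes to 81.6 kcal/mol at B3LYP-D3(BJ)/def2-SVP, 82.4 kcal/mol at B3LYP/def2-SVP and 85.1 kcal/mol at M06-2X/def2-TZVP.

What does the product side look like? The geometry's own level yields a 39.4 kcal/mol reaction energy in electronic energy between the minima at the two ends of the path at B3LYP-D3(BJ)/def2-SVP in the gas phase. Next stands a 39.5 kcal/mol reaction energy in electronic energy between the minima at the two ends of the path at B3LYP/def2-SVP//B3LYP-D3(BJ)/def2-SVP in the gas phase. The third value is a 36.1 kcal/mol reaction energy in electronic energy between the minima at the two ends of the path at M06-2X/def2-TZVP//B3LYP-D3(BJ)/def2-SVP in the gas phase.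

Now the shifts of the barrier, in the same order of levels. Going from B3LYP-D3(BJ)/def2-SVP to B3LYP/def2-SVP//B3LYP-D3(BJ)/def2-SVP, in electronic energy in the gas phase, moves the barrier, counted from the minimum at the reactant end of the path, by 0.8 kcal/mol, which counts as about the same. Going from B3LYP-D3(BJ)/def2-SVP to M06-2X/def2-TZVP//B3LYP-D3(BJ)/def2-SVP, in electronic energy in the gas phase, raises the barrier, counted from the minimum at the reactant end of the path, by 3.5 kcal/mol.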